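`COc1ccc([C@@H:1]([C:9]#[C:5]C)[O:3][S:2]C)cc1`

The ring in which the bonds change holds five atoms at the saddle point: C1, C9, C5, S2 and O3. They belong to this step, read from left to right: `COc1ccc([C@@H:1]([C:9]#[C:5]C)[O:3][S:2]C)cc1>>COc1ccc([CH:1]=[C:9]=[C:5](C)[S@:2](C)=[O:3])cc1`. As drawn, from left to right, this step is a [2,3]-sigmatropic rearrangement of a propargylic sulfenate to an allenyl sulfoxide.

On the left, C1 carries a benzene ring with a methoxy group, the oxygen O3 and the alkyne carbon C9. C5, the other end of the alkyne, bears a methyl group, and S2 bears another. Reading the two sides against each other, C5-S2 forms and C1-O3 breaks. C9-C1 rises to a double bond, and O3-S2 gains double-bond character. C5-C9, drawn triple on the left, is drawn double on the right.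

The saddle point and the minima on both sides were optimised at B3LYP-D3(BJ)/def2-SVP, and each other level enters as a single point on those geometries. How high does this saddle point stand at each level? What does each change of level do to that figure, and what becomes of the energy between the two ends of the step? What follows is electronic energy at B3LYP-D3(BJ)/def2-SVP in the gas phase, with each barrier counted from the reactant at its lowest located minimum, wherever nothing else is named.

Three single-point levels stand beside the geometry's own, and they come here one after another. From B3LYP-D3(BJ)/def2-SVP to B3LYP/6-31G(d)//B3LYP-D3(BJ)/def2-SVP the barrier, counted from the reactant at its lowest located minimum, moves by 0.0 kcal/mol: the two values count as about the same; both barriers are in electronic energy in the gas phase. Turning to the next level, from B3LYP-D3(BJ)/def2-SVP to PBE0-D3(BJ)/def2-TZVP//B3LYP-D3(BJ)/def2-SVP the barrier, counted from the reactant at its lowest located minimum, falls by 2.8 kcal/mol; both barriers are in electronic energy in the gas phase. For the last level, from B3LYP-D3(BJ)/def2-SVP to ωB97X-D/def2-SVP//B3LYP-D3(BJ)/def2-SVP the barrier, counted from the reactant at its lowest located minimum, rises by 9.0 kcal/mol; both barriers are in electronic energy in the gas phase.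

The barriers themselves come next, in the same order. To reach the saddle point from the reactant, the step has to pass a 17.9 kcal/mol barrier in electronic energy above the reactant at its lowest located minimum at B3LYP-D3(BJ)/def2-SVP in the gas phase. The first single point assigns this saddle point a 17.9 kcal/mol barrier in electronic energy above the reactant at its lowest located minimum at B3LYP/6-31G(d)//B3LYP-D3(BJ)/def2-SVP in the gas phase. The second assigns it a 15.1 kcal/mol barrier in electronic energy above the reactant at its lowest located minimum at PBE0-D3(BJ)/def2-TZVP//B3LYP-D3(BJ)/def2-SVP in the gas phase. The third assigns it a 26.9 kcal/mol barrier in electronic energy above the reactant at its lowest located minimum at ωB97X-D/def2-SVP//B3LYP-D3(BJ)/def2-SVP in the gas phase.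

Now the two ends of the step, the reactant `CC#C[C@@H](OSC)c1ccc(OC)cc1` and the product `COc1ccc(C=C=C(C)[S@](C)=O)cc1`. Between them the calculation places a 2.7 kcal/mol reaction energy in electronic energy between the reactant and the product, each at its lowest located minimum at B3LYP-D3(BJ)/def2-SVP in the gas phase. The first single point yields a 0.2 kcal/mol reaction energy in electronic energy between the reactant and the product, each at its lowest located minimum at B3LYP/6-31G(d)//B3LYP-D3(BJ)/def2-SVP in the gas phase. The second yields a -10.0 kcal/mol reaction energy in electronic energy between the reactant and the product, each at its lowest located minimum at PBE0-D3(BJ)/def2-TZVP//B3LYP-D3(BJ)/def2-SVP in the gas phase. The third yields a 6.1 kcal/mol reaction energy in electronic energy between the reactant and the product, each at its lowest located minimum at ωB97X-D/def2-SVP//B3LYP-D3(BJ)/def2-SVP in the gas phase.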